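`CC/[CH:5]=[CH:3]/[CH:1]=[CH2:9].O=C[C:6](Br)=[CH2:2]`

Two bonds have to be made: C9-C2 forms and C5-C6 forms. None has to be broken outright. In the drawn structures C9-C1, C3-C5 and C2-C6 each drop to a single bond, and C1-C3 rises to a double bond.

Which molecules bring these atoms? The diene `CC/[CH:5]=[CH:3]/[CH:1]=[CH2:9]` carries C9, C1, C3 and C5 in a row, with an ethyl group on C5. The second molecule, `O=C[C:6](Br)=[CH2:2]`, carries C2 as a methylene end and C6, which bears the bromine and the aldehyde group. The product is `CC[C@H:5]1[CH:3]=[CH:1][CH2:9][CH2:2][C@:6]1(Br)C=O`, a cyclohexene in which C5 and C6 are neighbours and both stereocentres.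

What does the saddle point look like? In the calculation the reacting atoms form a ring of six atoms there, the diene is s-cis, and the approach is exo. The geometries were optimised at B3LYP-D3(BJ)/def2-SVP in the gas phase.

How high is the barrier at the geometry's own level? A convention comes in here: unless something else is named, an energy here is an electronic energy at B3LYP-D3(BJ)/def2-SVP in the gas phase, and a barrier is counted from the separated molecules. The optimised structures give a barrier of 7.1 kcal/mol in electronic energy above the separated molecules at B3LYP-D3(BJ)/def2-SVP in the gas phase. For the whole step they give a reaction energy of -45.7 kcal/mol in electronic energy between the separate, relaxed molecules of the two sides at B3LYP-D3(BJ)/def2-SVP in the gas phase.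

What does the same basis set say when the name of the level has no dispersion term? Single points on those geometries yield a barrier of 18.2 kcal/mol in electronic energy above the separated molecules at B3LYP/def2-SVP//B3LYP-D3(BJ)/def2-SVP in the gas phase. Set against the starting level, going from B3LYP-D3(BJ)/def2-SVP to B3LYP/def2-SVP//B3LYP-D3(BJ)/def2-SVP, in electronic energy in the gas phase, raises the barrier, counted from the separated molecules, by 11.0 kcal/mol. The step then has a reaction energy of -34.4 kcal/mol in electronic energy between the separate, relaxed molecules of the two sides at B3LYP/def2-SVP//B3LYP-D3(BJ)/def2-SVP in the gas phase.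

What of the other basis sets? With the next one the result is a barrier of 6.4 kcal/mol in electronic energy above the separated molecules at B3LYP-D3(BJ)/6-31G(d)//B3LYP-D3(BJ)/def2-SVP in the gas phase, and going from B3LYP-D3(BJ)/def2-SVP to B3LYP-D3(BJ)/6-31G(d)//B3LYP-D3(BJ)/def2-SVP, in electronic energy in the gas phase, moves the barrier, counted from the separated molecules, by 0.8 kcal/mol, which counts as about the same. The step comes with a reaction energy of -45.9 kcal/mol in electronic energy between the separate, relaxed molecules of the two sides at B3LYP-D3(BJ)/6-31G(d)//B3LYP-D3(BJ)/def2-SVP in the gas phase.

The triple-zeta set is next, with a barrier of 10.9 kcal/mol in electronic energy above the separated molecules at B3LYP-D3(BJ)/def2-TZVP//B3LYP-D3(BJ)/def2-SVP in the gas phase. Here going from B3LYP-D3(BJ)/def2-SVP to B3LYP-D3(BJ)/def2-TZVP//B3LYP-D3(BJ)/def2-SVP, in electronic energy in the gas phase, raises the barrier, counted from the separated molecules, by 3.7 kcal/mol. The accompanying value is a reaction energy of -37.8 kcal/mol in electronic energy between the separate, relaxed molecules of the two sides at B3LYP-D3(BJ)/def2-TZVP//B3LYP-D3(BJ)/def2-SVP in the gas phase.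

And with another functional in that same basis set? Single points on the same geometries yield a barrier of 14.3 kcal/mol in electronic energy above the separated molecules at M06-2X/def2-TZVP//B3LYP-D3(BJ)/def2-SVP in the gas phase and a reaction energy of -44.4 kcal/mol in electronic energy between the separate, relaxed molecules of the two sides at M06-2X/def2-TZVP//B3LYP-D3(BJ)/def2-SVP in the gas phase. Against the geometry's own level, going from B3LYP-D3(BJ)/def2-SVP to M06-2X/def2-TZVP//B3LYP-D3(BJ)/def2-SVP, in electronic energy in the gas phase, raises the barrier, counted from the separated molecules, by 7.1 kcal/mol.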